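The first thought on seeing `COC(=O)[C:7]1=[CH:1][C@H:4]2C[C@](C)(Br)[C@@H:8]1[O:9][C:6]2=O>>COC(=O)[C:7]1=[CH:8][C@@](C)(Br)C[CH:4]=[CH:1]1.O=[C:6]=[O:9]` is of the lactone bridge, which links C4 to C8 across a six-membered ring and leaves as carbon dioxide on the right-hand side. The step drawn here, read from left to right, is a retro-Diels-Alder loss of carbon dioxide from the bicyclic adduct of a 2-pyrone and an alkene. The ring holds C1, C4, C7, C8, a methylene carbon and a carbon bearing methyl and bromine. The C1-C7 double bond lies in this ring, and C7 bears the ester group. The bridge runs from C4 through the carbonyl carbon C6 and then O9 to C8. As drawn, C4-C6 and C8-O9 break. C1-C7 drops to a single bond, C4-C1 rises to a double bond, C7-C8 rises to a double bond and O9-C6 rises to a double bond. The six-membered ring that remains holds a diene with the ester group on C7.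

The forecaster reasoned, mistakenly, that breaking C8-O9 would develop electron density on C8, and that this density would spread onto C7, C1 and the ester carbonyl; in fact that bond is polarized toward oxygen, leaving C8 electron-poor, and a charge on C8 can spread to C1 but not to C7 or its ester. It reasoned that O9 would carry the complementary partial charge as part of an incipient carboxylate. It argued, mistakenly, that breaking C4-C6 would place developing charge next to the methylene carbon and the bromo-bearing carbon with no comparable stabilization; in fact the bromo-bearing carbon adjoins C8, not C4, and a charge on C4 would be allylic and conjugated with the ester. The forecaster expected the carbon-oxygen bond to be stretched more than the carbon-carbon bond at the transition state. Both bonds should be stretched beyond their normal lengths, yet both should remain short of fully broken. The forecaster judged that expelling carbon dioxide from this bridged lactone would need heat but would be no severe reaction. It reasoned that the conjugating ester group would lower the cost, and that the conjugation of the emerging diene would lower it as well. The forecaster inferred from the partly elongated bonds and the partly shifted double bonds that the transition state would lie roughly midway, and it concluded that this position would be central.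

The height of the climb comes next. Barriers are counted from the reactant at its lowest located minimum; unless something else is named they are given in electronic energy, in the gas phase, at PBE0-D3(BJ)/def2-TZVP//B3LYP-D3(BJ)/def2-SVP. The calculation gives a barrier of 37.6 kcal/mol in electronic energy above the reactant at its lowest located minimum at PBE0-D3(BJ)/def2-TZVP//B3LYP-D3(BJ)/def2-SVP in the gas phase. The blind forecast of 29.0 kcal/mol for the barrier in electronic energy above the reactant at its lowest located minimum at PBE0-D3(BJ)/def2-TZVP//B3LYP-D3(BJ)/def2-SVP in the gas phase came out 8.6 kcal/mol too low.

Now the carbon-carbon bond of the bridge. The optimised structures have C4-C6 at 1.53 Å at the reactant end of the path and C4-C6 at 1.86 Å at the transition state. The forecast of 2.10 Å for C4-C6 came out 0.24 Å too long. On the carbon-oxygen side, the path has C8-O9 at 1.44 Å at the reactant end of the path and C8-O9 at 2.09 Å at the transition state. The forecast of 2.25 Å for C8-O9 came out 0.16 Å too long.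

For the rest of the saddle point, charges are IAO charges and bond orders are Wiberg bond orders in the IAO basis, at B3LYP-D3(BJ)/def2-SVP. The saddle point shows C4-C6 with a bond order of 0.52 at the transition state and C8-O9 with a bond order of 0.31. Around the ring and the bridge it shows C4-C1 with a bond order of 1.33, C7-C8 with a bond order of 1.36 and O9-C6 with a bond order of 1.52. The ring bond drawn double in the reactant appears as C1-C7 with a bond order of 1.37. In terms of progress, C4-C6 has made 44% of its change in bond order, and C8-O9 has made 66% of its change in bond order. At the transition state, C4-C6 is less advanced than C8-O9. The two breaking bonds have made 55% of their change in bond order on average at the transition state. The path has a single stage. The blind forecast that the transition state would be central holds: the transition state is central.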